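`CC(C)[C:8](C)=[C:9]=O.COC(=O)[CH:3]=[O:1]>>COC(=O)[C@@H:3]1[C@:8](C)(C(C)C)[C:9](=O)[O:1]1`

`CC(C)[C:8](C)=[C:9]=O.CC(C)[CH:3]=[O:1]>>CC(C)[C@:8]1(C)[C:9](=O)[O:1][C@@H:3]1C(C)C`

The two reactions drawn here belong to one class: read from left to right, each is a [2+2] cycloaddition of a ketene with a carbonyl compound to a beta-lactone.

Single change between the two structures: the group on C3. The methoxycarbonyl member has a methoxycarbonyl group there, an ester group bonded to C3 through its carbonyl carbon; the isopropyl member has an isopropyl group, bonded through its central carbon. The ketene is one and the same molecule in both: C8 carries a methyl and an isopropyl group and is double-bonded to C9, and C9 is double-bonded to its oxygen. The partner in each member is an aldehyde: C3 holds one hydrogen and the varied group, and is double-bonded to O1. Two bonds form in both reactions, C8-C3 and C9-O1. C8-C9 drops to a single bond, and C3-O1 drops to a single bond. Note for later: the varied group sits directly on C3, an atom of the new C8-C3 bond. Each product is a four-membered ring, a beta-lactone. Round the ring run O1, C9, C8 and C3, and the ketene's oxygen ends up as a carbonyl oxygen on C9. C8 holds the methyl and the isopropyl group from the ketene; C3 holds its hydrogen and the varied group.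

No lower barrier is named where the two lie within 1.0 kcal/mol; one set of geometries, from the gas phase, serves both media; every barrier below is an electronic energy at B3LYP-D3(BJ)/def2-SVP; the two barriers have the same kind of zero: the separated molecules.

In the gas phase the barrier is 18.4 kcal/mol for the methoxycarbonyl member and 22.9 kcal/mol for the isopropyl member; the gap is 4.5 kcal/mol, and the lower barrier is the methoxycarbonyl member's.

In a conductor-like polarizable continuum model of toluene one finds a barrier of 18.4 kcal/mol for the methoxycarbonyl member and of 23.0 kcal/mol for the isopropyl member; between the two lies a gap of 4.6 kcal/mol, the methoxycarbonyl member being the lower.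

The change from the gas phase to the conductor-like model of toluene moves the methoxycarbonyl member's barrier by 0.0 kcal/mol and the isopropyl member's by +0.1 kcal/mol: the gap (the isopropyl member's barrier less the methoxycarbonyl member's) goes from +4.5 kcal/mol to +4.6 kcal/mol and so moves by 0.1 kcal/mol.

For the 458 pairs counted in this class, which 356 reactions make up, 0.5 kcal/mol is the median size of a barrier's move and 0.3 kcal/mol that of a gap's; eight of ten gaps move by 0.7 kcal/mol or less; the order that is called in the gas phase, in 335 pairs, stands in the conductor-like model of toluene in 318, is turned round in none and is too close to call in 17; this pair is one of those counted.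

Turning to a further pair of the class, the gap in the conductor-like model of toluene is estimated as the gap in the gas phase, plus or minus 0.7 kcal/mol in eight cases of ten; a single barrier moves further, though by less than twice as much: 0.5 kcal/mol in the median against 0.3 kcal/mol; these numbers leave aside how near the continuum model comes to the truth.

Worked on this pair: a move of 0.1 kcal/mol, within the allowance of 0.7 kcal/mol; and the order stands: the lower barrier is the methoxycarbonyl member's in the gas phase and in the conductor-like model of toluene.

How often such an estimate holds was counted on some computed cases of the class; for further cases it may hold less often.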